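Look at the drawn structures with me before you think about any energy. On one side you have the sulfine `CC(C)/[CH:4]=[S+:9]/[O-:8]`: an isopropyl group sits on C4, C4 is double-bonded to S9, and S9 carries O8. S9 has a formal positive charge and O8 a formal negative one. On the other side you have the alkyne `C[C:1]#[C:2]c1ncco1`, with a methyl group on C1 and an oxazol-2-yl ring on C2. The whole step, as drawn, is `CC(C)/[CH:4]=[S+:9]/[O-:8].C[C:1]#[C:2]c1ncco1>>CC(C)[C@H:4]1[S:9][O:8][C:1](C)=[C:2]1c1ncco1`.

What has to happen? Two bonds form: C4-C2 and O8-C1. C4-S9 drops to a single bond, and C1-C2 drops from a triple to a double bond. The product is a ring of five atoms: C4, S9, O8, C1 and C2.

Now the one change. In the ethyl member the alkyne is `C[C:1]#[C:2]CC`, and the sulfine stays as it was. Where does the change sit? The varied group stands directly on C2, an atom that receives a new bond.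

What would you expect from the structures alone? The forecaster reasoned that an alkyne with two alkyl groups would be a poor partner for this dipole. The forecaster expected the oxazol-2-yl ring to conjugate with the triple bond. It thought the ring would spread charge over its atoms and its nitrogen. It also reasoned that C2 would become a better electrophilic site for C4, but that is probably mistaken, since a conjugated ring that takes up charge makes the far carbon, C1, the electrophilic one. The forecaster concluded that the oxazol-2-yl member would have the lower barrier. It guessed a figure for the gap between the two barriers as well.

What follows is electronic energy at ωB97M-V/def2-TZVP on geometries from B3LYP-D3(BJ)/def2-SVP in the gas phase wherever nothing else is named, with each barrier counted from the complex of the two partners. On the direction of the effect, the blind forecast that the oxazol-2-yl member would have the lower barrier holds: the barrier in electronic energy above the complex of the two partners at ωB97M-V/def2-TZVP//B3LYP-D3(BJ)/def2-SVP in the gas phase for the ethyl member, 26.5 kcal/mol, is higher than that for the oxazol-2-yl member, 24.9 kcal/mol. The blind forecast of 3.0 kcal/mol for the gap by which the oxazol-2-yl member would lie below the other, both barriers taken in electronic energy above the complex of the two partners at ωB97M-V/def2-TZVP//B3LYP-D3(BJ)/def2-SVP in the gas phase, came out 1.4 kcal/mol too large, which counts as a hit. Stated from one member to the other, the barrier in electronic energy above the complex of the two partners at ωB97M-V/def2-TZVP//B3LYP-D3(BJ)/def2-SVP in the gas phase of the oxazol-2-yl member lies 1.6 kcal/mol below that of the ethyl member.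

Now open up each transition state, with a word on terms: by bond order is meant the Wiberg bond order in the IAO basis, by charge the IAO charge, at B3LYP-D3(BJ)/def2-SVP. Which bond do you ask about at the start? The changed group stands on C2, and C4-C2 is the new bond at that atom. C4-C2 at the transition state of the oxazol-2-yl member, 2.35 Å, is longer than that bond at the transition state of the ethyl member, 2.22 Å. Then take O8-C1, at the other alkyne carbon. O8-C1 at the transition state of the ethyl member, 2.21 Å, is longer than that bond at the transition state of the oxazol-2-yl member, 2.07 Å. How evenly do the two bonds change in the ring-bearing case? At the transition state of the oxazol-2-yl member, C4-C2 and O8-C1 are about equally far along. And where on the path do the saddle points stand? The transition state is early in both members.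

Next, look at the two alkyne carbons themselves. The charge on C2 at the transition state of the ethyl member, -0.10 e, is more positive than that at the transition state of the oxazol-2-yl member, -0.17 e. At the other end of the triple bond, the charge on C1 at the transition state of the ethyl member, 0.04 e, is more negative than that at the transition state of the oxazol-2-yl member, 0.10 e.

Where does the step end? The reaction energy in electronic energy between the minima at the two ends of the path at ωB97M-V/def2-TZVP//B3LYP-D3(BJ)/def2-SVP in the gas phase for the ethyl member, -45.2 kcal/mol, is higher than that for the oxazol-2-yl member, -52.2 kcal/mol.

And the C4-C2 distance at the transition state, does it go along with the barrier here?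

In this pair the lower barrier in electronic energy above the complex of the two partners at ωB97M-V/def2-TZVP//B3LYP-D3(BJ)/def2-SVP in the gas phase goes with the longer C4-C2 distance at the transition state.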